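How far apart does the barrier of the step `[H]/N=[CH:7]\[NH:8][C:6](C)(OC)[CH2:3]C>>[H]/[N:8]=[C:6](/C)OC.[H]/N=[CH:7]/[CH2:3]C` lie in two kinds of calculation on one set of geometries, does this step go with its class, and what is to be allowed for on a next step of the class? The bonds in question are these: C3-C7 forms, C3-C6 breaks and C7-N8 breaks. In this step, as in every member of its class, a carbon-carbon bond forms, a carbon-carbon bond breaks, a carbon-nitrogen bond breaks and a carbon-nitrogen single bond becomes a double bond; the members are steps that start from one molecule, all from two public data sets and recomputed here. For the class it counts which bonds change and which of them share an atom, nothing else in the molecule; no member has more than 10 non-hydrogen atoms. The reactant is a single open chain. C6 carries no hydrogen: its four neighbours are a methyl group, a methoxy group, N8 and C3. C3 is a methylene carbon bearing a methyl group, and with it the chain has an ethyl group on C6. N8 carries one hydrogen and bridges C6 and C7. C7 carries one hydrogen and a double bond to a terminal nitrogen that bears one hydrogen. C6, N8, C7 and C3 are the reacting atoms, and at the saddle point they form a ring of four atoms. The ethyl group passes from C6 to C7 through its carbon C3, and the chain splits into two molecules. C6-N8 rises to a double bond. N8 now ends one product, `[H]/[N:8]=[C:6](/C)OC`, in which C6 bears the methyl group, the methoxy group and this double bond. The other product, `[H]/N=[CH:7]/[CH2:3]C`, is new in the C3-C7 bond, and C7 there bears the ethyl group, its hydrogen and the double bond to the terminal nitrogen. Geometries from B3LYP-D3(BJ)/def2-SVP; on them electronic energies in the gas phase, barriers from the minimum at the reactant end of the path. 92.7 kcal/mol at M06-2X/def2-TZVP, 92.1 kcal/mol at ωB97M-V/def2-TZVP: this step's barrier moves by -0.6 kcal/mol between the two. That move has a median of -0.3 kcal/mol in its class (162 steps computed alike) and runs from -1.4 kcal/mol to +1.0 kcal/mol in eight of ten: this step lies inside that span. The class's median move is small, -0.3 kcal/mol, so it is the allowance that counts; what carries over to a next step computed alike is the barrier at M06-2X/def2-TZVP plus the class's median, with an allowance of 1.3 kcal/mol, as an estimate of the barrier at ωB97M-V/def2-TZVP: it held in eight of ten or more of these steps. With nothing added this step's barrier at M06-2X/def2-TZVP lies 0.6 kcal/mol from the one at ωB97M-V/def2-TZVP; the class's median brings it to 92.4 kcal/mol, which is 0.3 kcal/mol off: within the allowance. This step belongs to the 162 steps counted.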